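In `CO[Si](OC)(OC)/[CH:8]=[CH:9]/[CH2:2][O:3][CH:4]=[CH2:1]` the trimethoxysilyl group sits on C8, one end of the double bond C8-C9, and the silicon carries three methoxy groups. C9 is joined to the methylene carbon C2, C2 to the ether oxygen O3, and O3 to C4, the inner carbon of a vinyl group that ends in the methylene carbon C1. Apart from the chain itself, C1, C2, C4 and C9 carry hydrogen alone, so the silyl group on C8 is the one substituent on the reacting atoms. The change as drawn is `CO[Si](OC)(OC)/[CH:8]=[CH:9]/[CH2:2][O:3][CH:4]=[CH2:1]>>CO[Si](OC)(OC)[C@@H:8]([CH2:1][CH:4]=[O:3])[CH:9]=[CH2:2]`. C1-C8 forms and O3-C2 breaks. C2-C9 rises to a double bond and C4-O3 rises to a double bond, while C9-C8 drops to a single bond and C1-C4 drops to a single bond. Both paths make and break these same bonds, and at the transition state the reacting atoms form a ring of six atoms. The paths go by the shape of that ring: boat on one, chair on the other. The boat path is drawn ending in `[CH2:2]=[CH:9][C@H:8]([CH2:1][CH:4]=[O:3])[Si](OC)(OC)OC` and the chair path in `[CH2:2]=[CH:9][C@@H:8]([CH2:1][CH:4]=[O:3])[Si](OC)(OC)OC`, which are mirror images, but the configuration drawn at the new stereocentre C8 is arbitrary, as each path gives both enantiomers.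

The forecaster reasoned that the one open question was which ring shape would cost less. It reasoned that the six atoms would stagger in the chair, and that the silyl group on C8 would settle into a pseudo-equatorial position. The forecaster thought that the same atoms would be eclipsed in the boat, and that C4 and C9 would sit over one another. The silyl group was thought to have no comfortable outward position there. The forecaster expected that the chair path would have the lower barrier. The size of the gap was expected to be what eclipsing and flagpole contacts in a boat would bring in an open chain of this kind.

Unless something else is named, an energy here is an electronic energy at ωB97M-V/def2-TZVP on geometries from B3LYP-D3(BJ)/def2-SVP in the gas phase and a barrier is counted from the reactant at its lowest located minimum. On the ordering of the two barriers, the blind forecast that the chair path would have the lower barrier holds: the barrier in electronic energy above the reactant at its lowest located minimum at ωB97M-V/def2-TZVP//B3LYP-D3(BJ)/def2-SVP in the gas phase on the boat path, 38.5 kcal/mol, is higher than that on the chair path, 32.6 kcal/mol. The blind forecast of 4.0 kcal/mol for the gap by which the chair path would lie below the other, both barriers taken in electronic energy above the reactant at its lowest located minimum at ωB97M-V/def2-TZVP//B3LYP-D3(BJ)/def2-SVP in the gas phase, came out 1.9 kcal/mol too small, which counts as a hit.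

How far have the changing bonds come at each saddle point? The charges are IAO charges and the bond orders are of Wiberg's kind, in the IAO basis, at B3LYP-D3(BJ)/def2-SVP. The transition state is central in both paths. The boat ring comes first: at the boat transition state, C1-C8 is less advanced than O3-C2. The chair ring is next, and O3-C2 is further along than C1-C8 at the chair transition state.

With both saddle points described, the two barriers can be set side by side. The barrier in electronic energy above the reactant at its lowest located minimum at ωB97M-V/def2-TZVP//B3LYP-D3(BJ)/def2-SVP in the gas phase of the boat path lies 5.9 kcal/mol above that of the chair path. The chair path is favoured over the boat path, of the paths computed.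

Where do the two transition states part ways? The two paths are about the same in the share of its change in bond order that C1-C8 has made, the charge on O3, the charge on C2 and the charge on C8, all at the transition state. Two further quantities stand side by side next. For the breaking bond, the share of its change in bond order that O3-C2 has made at the boat transition state, 61%, is larger than that at the chair transition state, 54%. At the terminal carbon of the vinyl group, the charge on C1 at the boat transition state, -0.33 e, is more negative than that at the chair transition state, -0.30 e. At the end of each path stands its product: the reaction energy in electronic energy between the reactant and the product, each at its lowest located minimum at ωB97M-V/def2-TZVP//B3LYP-D3(BJ)/def2-SVP in the gas phase on the chair path, -16.3 kcal/mol, and that on the boat path, -16.3 kcal/mol, are about the same. Finally, with the energies taken at the level used for the geometries, the barrier in electronic energy above the reactant at its lowest located minimum at B3LYP-D3(BJ)/def2-SVP in the gas phase on the boat path, 31.5 kcal/mol, is higher than that on the chair path, 26.9 kcal/mol.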